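The question is which bonds change in the step `N1(c2c(cccc2)C)C(=O)/C(=C/c2cc([c:9](cc2)[O-:7])C#N)S/C1=N\CCC.C[CH2:5][Br:3]>>c1c(N2/C(=N/CCC)S/C(C2=O)=C\c2cc([c:9]([O:7][CH2:5]C)cc2)C#N)c(ccc1)C.[Br-:3]`, what its transition state looks like, and how high its barrier is.

In the substrate, O7 bears the negative charge and is bonded to the ring carbon C9. The ring carbon next to C9 carries the cyano group, and the ring position opposite C9 carries the methine carbon that links this ring to a second ring. That second ring is five-membered and holds a sulfur atom and a nitrogen atom. In the bromoethane, C5 is a methylene carbon bearing Br3, a methyl group and two hydrogens.

In kind, the step is a halide displacement at carbon by an aryloxide. Comparing the two sides as drawn, O7-C5 forms and C5-Br3 breaks. The formal negative charge sits on O7 on the left and on Br3 on the right, and C9-O7 is drawn as a single bond on both sides.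

How far apart are O7 and C5 in the transition state, and how far has C5-Br3 stretched? How close to a straight line do O7, C5 and Br3 stand? Which partner gives electrons?

For comparison, the bromoethane has a C5-Br3 length of 1.98 Å at the start of the path, and the product has an O7-C5 length of 1.44 Å at the product end. The calculation places O7-C5 at 2.02 Å and C5-Br3 at 2.47 Å at the saddle point, with an angle O7-C5-Br3 of 166° in the transition state.

Throughout, the charges and the Wiberg bond orders come from GFN2-xTB. The two reacting bonds carry a bond order of 0.32 for O7-C5 at the saddle point and a bond order of 0.52 for C5-Br3, beside a bond order of 1.42 for C9-O7. The substrate has given up charge at the transition state, and the bromoethane has taken up charge at the saddle point.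

What remains is the height of the step. Geometries and energies stem from a neural network potential named OrbMol v2. Energies are gas-phase electronic energy, measured from the two partners' complex, where nothing else is named. The calculation arrives at a barrier that comes to 19.5 kcal/mol. The barrier is that of a single starting conformer. The potential aims to copy ωB97M-V/def2-TZVPD.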